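Look at the two molecules before anything else. The diene `[CH2:3]=[CH:2][CH:9]=[CH2:1]` carries only hydrogens, and its ends are C3 and C1. The partner `CO/[CH:5]=[CH:8]/[N+](=O)[O-]` has a methoxy group on C5 and a nitro group on C8, on opposite sides of the C5-C8 double bond. What has to happen? C3-C5 forms and C1-C8 forms, and the product `CO[C@H]1CC=CC[C@@H]1[N+](=O)[O-]` is a cyclohexene with the methoxy and nitro groups on neighbouring ring carbons. At the endo transition state the reacting atoms make a ring of six.

How high would you place the barrier from the drawing alone? The forecaster reasoned that the nitro group pulls on the double bond and makes it a readier partner for the diene. It thought that the methoxy group pushes into the same double bond and cancels part of that help. The barrier was therefore expected to lie somewhat under that of a moderately activated partner, yet above what a plain nitroalkene would need. For the reaction energy, the forecaster argued that trading two pi bonds for two sigma bonds should release a lot of energy. It expected the closeness of the two neighbouring groups in the product, and the lost conjugation between them, to take a bit of that release away.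

Now you need a convention: barriers are counted from the separated molecules; unless something else is named they are given in electronic energy, in the gas phase, at ωB97M-V/def2-TZVP//B3LYP-D3(BJ)/def2-SVP. For this saddle point the calculation gives a barrier in electronic energy above the separated molecules at ωB97M-V/def2-TZVP//B3LYP-D3(BJ)/def2-SVP in the gas phase that comes to 22.8 kcal/mol. The blind forecast of 17.0 kcal/mol for the barrier in electronic energy above the separated molecules at ωB97M-V/def2-TZVP//B3LYP-D3(BJ)/def2-SVP in the gas phase was 5.8 kcal/mol too low. On the way to the product you find a -45.6 kcal/mol reaction energy in electronic energy between the separate, relaxed molecules of the two sides at ωB97M-V/def2-TZVP//B3LYP-D3(BJ)/def2-SVP in the gas phase. As for that quantity, the blind forecast of -36.0 kcal/mol for the reaction energy in electronic energy between the separate, relaxed molecules of the two sides at ωB97M-V/def2-TZVP//B3LYP-D3(BJ)/def2-SVP in the gas phase was 9.6 kcal/mol too high.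

Is that the only barrier you can quote? No. Walk through the kinds of energy. With the vibrational ground level included, going from electronic energy to electronic energy with zero-point energy at B3LYP-D3(BJ)/def2-SVP in the gas phase raises the barrier, counted from the separated molecules, by 1.8 kcal/mol. One kind further, going from electronic energy to enthalpy at B3LYP-D3(BJ)/def2-SVP in the gas phase moves the barrier, counted from the separated molecules, by 0.8 kcal/mol, which counts as about the same. The free energy of activation is the free-energy difference between the saddle point and the starting molecules, and it is the quantity that enters a rate expression. Here the same saddle point has a barrier in free energy (harmonic, 1 atm) above the separated molecules at ωB97M-V/def2-TZVP//B3LYP-D3(BJ)/def2-SVP in the gas phase that comes to 37.7 kcal/mol. With the other treatment of the low modes you get a barrier in free energy (low modes after Grimme, 1 atm) above the separated molecules at ωB97M-V/def2-TZVP//B3LYP-D3(BJ)/def2-SVP in the gas phase that comes to 37.9 kcal/mol. Change the standard state and you read a barrier in free energy (harmonic, 1 M) above the separated molecules at ωB97M-V/def2-TZVP//B3LYP-D3(BJ)/def2-SVP in the gas phase that comes to 35.8 kcal/mol.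

What do other levels make of the same geometries? Side by side, keeping the structures of the saddle point and of the minima on both sides as B3LYP-D3(BJ)/def2-SVP gave them, the barrier in electronic energy above the separated molecules in the gas phase is 16.2 kcal/mol at B3LYP-D3(BJ)/def2-SVP, 26.3 kcal/mol at B3LYP/6-31G(d), 15.9 kcal/mol at B3LYP-D3(BJ)/6-31G(d) and 22.8 kcal/mol at ωB97M-V/def2-TZVP. Last come the media. For acetonitrile, going from the gas phase to the SMD (solvation model based on density) continuum model of acetonitrile at B3LYP-D3(BJ)/def2-SVP, in electronic energy, moves the barrier, counted from the separated molecules, by 0.4 kcal/mol, which counts as about the same. For toluene, going from the gas phase to the SMD (solvation model based on density) continuum model of toluene at B3LYP-D3(BJ)/def2-SVP, in electronic energy, moves the barrier, counted from the separated molecules, by 0.2 kcal/mol, which counts as about the same.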